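A forecaster meeting this case had the structures in front of it, the list of bonds that change, the level and the medium; it had no number of the calculation. The reaction as drawn is `CCC/[C:8](C)=[S+:3]/[O-:5].COC(=O)[CH:9]=[CH2:4]>>CCC[C@@:8]1(C)[S:3][O:5][CH2:4][C@@H:9]1C(=O)OC`. The step drawn here, read from left to right, is a 1,3-dipolar cycloaddition of a sulfine (a thiocarbonyl oxide) to an alkene. Partner A is `CCC/[C:8](C)=[S+:3]/[O-:5]`, which bears S3, O5 and C8, and partner B is `[CH2:4]=[CH:9]C(=O)OC`, which bears C4 and C9.

In the drawn product C8, S3, O5, C4 and C9 stand in a five-membered ring. Two new bonds close that ring, C8-C9 and O5-C4, while C9-C4 and C8-S3 drop to single bonds. C8 bears a propyl and a methyl group, C9 bears the ester group, and C4 is a methylene end.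

The forecaster reasoned, probably mistakenly, that C8 would carry much of the nucleophilic character of the dipole, whose nucleophilic end is usually taken to be the oxygen. It mistook C9 for the electrophilic end of the conjugated ester, which is in fact C4, and so reasoned that the carbon-carbon bond should lead. In line with those premises, the forecaster thought O5 a poor nucleophile toward C4, and it expected the oxygen-carbon distance to be clearly the longer of the two. The forecaster reasoned that the propyl and methyl groups on C8 would push the C8-C9 distance a little longer and raise the barrier somewhat. The forecaster argued that the step would be strongly exothermic with two sigma bonds forming from two pi bonds, and it concluded that the transition state should come early. The forecaster concluded with one figure for the barrier above the separated molecules and one distance for each forming bond.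

Now to the calculation. In the calculation the path has a single stage, and its transition state has a single imaginary frequency of 424i cm-1. That transition state is exo, with the ester carbonyl group s-trans to the reacting C9-C4 double bond, and its reacting atoms form a ring of five atoms. The optimised structure has a C8-C9 distance of 2.40 Å at the transition state, and the forecast of 2.22 Å for C8-C9 came out 0.18 Å too short. For the oxygen-carbon contact the same structure has an O5-C4 distance of 1.95 Å. The forecast of 2.50 Å for O5-C4 came out 0.55 Å too long. The ring of the product then has a C8-C9 distance of 1.57 Å at the product end of the path and an O5-C4 distance of 1.42 Å.

Distances alone leave open how much bonding has developed at the saddle point. The bond orders are of Wiberg's kind, in the IAO basis and the charges are IAO charges, at B3LYP-D3(BJ)/def2-SVP. The two new bonds carry a bond order of 0.30 for C8-C9 at the transition state and a bond order of 0.45 for O5-C4. The remaining three bonds on the list show a bond order of 1.30 for C8-S3, a bond order of 1.42 for C9-C4 and a bond order of 1.08 for S3-O5. C8-C9 has covered 31% of the way to its product bond order, and O5-C4 has covered 46% of the way to its product bond order. The forecast that the carbon-carbon bond would lead does not hold: O5-C4 is ahead. On average the two forming bonds stand at 38% of their change in bond order. As to its place on the path, the blind forecast that the transition state would be early holds: the transition state is early. Between the two molecules, partner A has given up 0.04 e of charge at the transition state, and partner B has taken up 0.04 e of charge at the transition state.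

The energies come next. The level is M06-2X/def2-TZVP//B3LYP-D3(BJ)/def2-SVP in the gas phase and the energies are given in electronic energy, unless something else is named; a barrier is counted from the separated molecules. Partner A has the HOMO of partner A at -6.4 eV at B3LYP-D3(BJ)/def2-SVP and the LUMO of partner A at -1.7 eV at B3LYP-D3(BJ)/def2-SVP. Partner B has the HOMO of partner B at -7.6 eV at B3LYP-D3(BJ)/def2-SVP and the LUMO of partner B at -1.4 eV at B3LYP-D3(BJ)/def2-SVP. The gap from the HOMO of partner A to the LUMO of partner B at B3LYP-D3(BJ)/def2-SVP, 4.9 eV, is smaller than the gap from the HOMO of partner B to the LUMO of partner A at B3LYP-D3(BJ)/def2-SVP, 5.8 eV. Over the whole step the calculation arrives at a reaction energy in electronic energy between the separate, relaxed molecules of the two sides at M06-2X/def2-TZVP//B3LYP-D3(BJ)/def2-SVP in the gas phase that comes to -29.7 kcal/mol.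

The climb to the transition state can be split into what each partner pays in distortion and what the two recover in interaction. The electronic distortion energy of partner B at B3LYP-D3(BJ)/def2-SVP in the gas phase, 9.8 kcal/mol, is smaller than that of partner A, 18.0 kcal/mol. Against these stands an electronic interaction energy of -19.3 kcal/mol between the two distorted partners at the transition state at B3LYP-D3(BJ)/def2-SVP in the gas phase. The 18.0 kcal/mol of electronic energy to distort partner A, the 9.8 kcal/mol of electronic energy to distort partner B and the electronic interaction energy of -19.3 kcal/mol between them add up to the barrier of 8.5 kcal/mol in electronic energy above the separated molecules at B3LYP-D3(BJ)/def2-SVP in the gas phase. The figure on which the comparison rests is a 19.6 kcal/mol barrier in electronic energy above the separated molecules at M06-2X/def2-TZVP//B3LYP-D3(BJ)/def2-SVP in the gas phase. The blind forecast of 17.0 kcal/mol for the barrier in electronic energy above the separated molecules at M06-2X/def2-TZVP//B3LYP-D3(BJ)/def2-SVP in the gas phase came out 2.6 kcal/mol too low.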